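`[CH2:9]=[S+:8][O-:7].Fc1c(F)c(F)c([C:5]#[CH:6])c(F)c1F`

C9-C5 and O7-C6 are the bonds that have to be made in the reaction `[CH2:9]=[S+:8][O-:7].Fc1c(F)c(F)c([C:5]#[CH:6])c(F)c1F>>Fc1c(F)c(F)c([C:5]2=[CH:6][O:7][S:8][CH2:9]2)c(F)c1F`, and what has to be broken is read off the same drawing. As drawn, from left to right, this step is a 1,3-dipolar cycloaddition of a sulfine (a thiocarbonyl oxide) to an alkyne.

What does the left side hold? The sulfine `[CH2:9]=[S+:8][O-:7]` is a chain of three atoms: C9, a methylene carbon with two hydrogens, stands double-bonded to S8, and S8 is joined by a single bond to O7. S8 carries a formal positive charge and O7 a formal negative one. The alkyne `[CH:6]#[C:5]c1c(F)c(F)c(F)c(F)c1F` has its triple bond between C5 and C6. C6 carries one hydrogen, and C5 carries a pentafluorophenyl group, a six-membered carbon ring with a fluorine on each of its five remaining positions.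

What stands on the right? The product `Fc1c(F)c(F)c([C:5]2=[CH:6][O:7][S:8][CH2:9]2)c(F)c1F` is one neutral molecule with a five-membered ring made of C5, C6, O7, S8 and C9. The ring holds one oxygen and one sulfur, and these two are bonded to each other.

Which end of the chain meets which end of the alkyne? C9 is bonded to C5, the carbon with the fluorinated ring, and O7 is bonded to C6, the carbon with the hydrogen.

And what is broken? No pair of atoms bonded on the left stands unbonded on the right. C9-S8 drops to a single bond. C5-C6, a triple bond in the alkyne, is the one double bond of the new ring. S8 in the ring has two single bonds and no formal charge.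

The geometries come from B3LYP-D3(BJ)/def2-SVP and stay the same at both levels; by reaction energy is meant the difference between the separate, relaxed molecules of the two sides; electronic energies in the gas phase are used throughout. For this step the calculation gives a reaction energy of -66.9 kcal/mol at B3LYP-D3(BJ)/def2-SVP and of -52.4 kcal/mol at ωB97M-V/def2-TZVP: the reaction energy shifts by +14.5 kcal/mol. Within the class, over 679 counted steps, the shift has its median at +11.6 kcal/mol; +9.0 kcal/mol to +13.7 kcal/mol holds eight of ten; this step is among those counted and lies over that span. As to a further step of the class, the reaction energy at ωB97M-V/def2-TZVP is estimated as the one at B3LYP-D3(BJ)/def2-SVP plus 11.6 kcal/mol, usually to within 2.6 kcal/mol (how far that span reaches from its median); such a margin covers the move from one level to the other and says nothing of the error left at the second. This step by the rule: -66.9 kcal/mol plus 11.6 kcal/mol comes to -55.3 kcal/mol, where ωB97M-V/def2-TZVP gives -52.4 kcal/mol; the two values lie 2.9 kcal/mol apart, outside the margin.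

How often such an estimate holds was counted on some computed cases of the class; for further cases it may hold less often.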